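In `[CH:1]#[N+:5][CH2-:3].C/[N:2]=[CH:4]/CCC#N>>C[N:2]1[CH2:3][N:5]=[CH:1][C@@H:4]1CCC#N`, the new bonds to make are C1-C4 and N2-C3, and no bond breaks outright. The step drawn here, read from left to right, is a 1,3-dipolar cycloaddition of a nitrile ylide to an imine. The ylide `[CH:1]#[N+:5][CH2-:3]` is a three-atom chain: C1 carries one hydrogen and is triple-bonded to N5, N5 bears the positive charge, and C3 at the other end is a methylene carbon with the negative charge. The imine `C/[N:2]=[CH:4]/CCC#N` has a methyl group on N2 and a double bond from N2 to C4; C4 carries one hydrogen and a two-carbon chain capped by the cyano group. C1-C4 ties the hydrogen-bearing carbon of the ylide to the imine carbon, and N2-C3 closes the ring from the methylene carbon to the imine nitrogen. C4-N2 drops to a single bond. The link between C1 and N5 is drawn as a double bond in the product, and both formal charges are gone. The product is a five-membered ring of N2, C3, N5, C1 and C4, and C4 is a stereocentre holding hydrogen, N2, C1 and the chain. The structures are the gas-phase ones throughout, and a solvent model is laid on them in single-point calculations; each barrier stands above the separated molecules; the barriers told here are electronic energies, all at B3LYP-D3(BJ)/def2-SVP. This step's barrier stands at 4.9 kcal/mol in the gas phase and at 6.4 kcal/mol in a conductor-like polarizable continuum model of toluene: the change of medium shifts the barrier by +1.5 kcal/mol. In the class as counted, 31 steps, eight of ten shifts lie from +0.4 kcal/mol to +1.6 kcal/mol, around a median of +0.9 kcal/mol; this step, itself counted, lies within that span. For a further step that belongs to this class, its barrier in the gas phase plus 0.9 kcal/mol stands for the one in the conductor-like model of toluene, in most cases within 0.7 kcal/mol (so far does the span reach from its median); the margin is on the shift alone, not on how true the continuum model is; at 0.7 kcal/mol the margin is over half of the median's 0.9 kcal/mol: the rule says which way the barrier shifts rather than how far. Worked through for this step, 4.9 kcal/mol plus 0.9 kcal/mol equals 5.8 kcal/mol; computed in the conductor-like model of toluene, the barrier is 6.4 kcal/mol; the gap, 0.6 kcal/mol, lies inside the margin; had nothing been added, 1.5 kcal/mol would lie between the two.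

How often such an estimate holds was counted on some computed cases of the class; for further cases it may hold less often.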